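Read the groups on the reacting atoms straight off the step as drawn: `CCC/[CH:9]=[CH:5]\C.C[C:10](=[O:7])[O:4][OH:1]>>CCC[C@H:9]1[C@@H:5](C)[O:1]1.C[C:10]([OH:7])=[O:4]`. On the left you have two molecules. The alkene `CCC/[CH:9]=[CH:5]\C` has a methyl group on C5 and a propyl group on C9, and these two carbons share the double bond. The peracid `C[C:10](=[O:7])[O:4][OH:1]` has an acetyl group, with C10 doubly bonded to O7, and from C10 runs a chain of O4, O1 and H1. The step drawn here, read from left to right, is an epoxidation of an alkene by a peracid (the Prilezhaev reaction). What stands on the right? `CCC[C@@H:9]1[O:1][C@@H:5]1C` is an epoxide, and its ring has three members. `C[C:10](=[O:4])[OH:7]` is acetic acid. Which bonds are new, and which are gone? C5-O1 forms and C9-O1 forms, and the ring closes around O1. O1-O4 breaks, which parts O1 from the acetyl side and leaves O4 on C10. What becomes of the hydrogen? O1-H1 breaks and H1-O7 forms, placing H1 on the oxygen that began as the carbonyl oxygen. C10-O7 drops to a single bond, and O4-C10 rises to a double bond. The two oxygens on C10 have swapped roles. C5-C9 drops to a single bond. Both reaction energies are differences between the separate, relaxed molecules of the two sides, product side less reactant side; throughout this class two molecules become two others; energies, geometries and harmonic frequencies alike come from B3LYP-D3(BJ)/def2-SVP, gas phase; free energies are for ideal gases at 298.15 K, each species at 1 atm. The electronic reaction energy of this step, -50.1 kcal/mol, becomes -47.9 kcal/mol in free energy: the correction amounts to +2.2 kcal/mol. By itself the entropy term is +1.2 kcal/mol: no molecule is gained or lost, so little free motion is traded for vibration or back; the rest of the correction, +1.0 kcal/mol, is zero-point energy and thermal enthalpy. Over 2,071 computed steps of every class in which two molecules become two others (up to 23 non-hydrogen atoms), the median of the corrections is +1.9 kcal/mol and four in five fall between +0.1 kcal/mol and +3.7 kcal/mol; without a class to go by, the estimate is the electronic reaction energy plus 1.9 kcal/mol, give or take 1.8 kcal/mol. A step run backwards has the opposite correction, though, so that estimate holds only for steps like those counted. In this class by itself 503 steps are counted: a median correction of +1.9 kcal/mol, with four in five from +1.4 kcal/mol to +2.4 kcal/mol; this step's own correction lies inside that range. To estimate the reaction energy in free energy of a further step of this class, add 1.9 kcal/mol to its electronic reaction energy and allow 0.5 kcal/mol (how far that range reaches from its median); such a margin covers the correction alone and says nothing of how accurate either reaction energy is. For this step the count of molecules alone leads to -48.2 kcal/mol, the calculation to -47.9 kcal/mol: a gap of 0.3 kcal/mol, inside the count's margin of 1.8 kcal/mol. By the class's median, -50.1 kcal/mol plus 1.9 kcal/mol, the estimate for this step is -48.2 kcal/mol: a gap of 0.3 kcal/mol to the computed -47.9 kcal/mol, inside the class's margin of 0.5 kcal/mol; of the two rules neither lands nearer.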